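In `C[C:8]1=[C:4](C2CC2)[C:1](=O)[C:2](=[O:5])[N:7]1C>>C/[C:8]([C:4](C1CC1)=[C:1]=O)=[N:7]\C.[C-:2]#[O+:5]`, which bonds have to be broken and made, starting from N7-C2 and C2-C1?

As drawn, from left to right, this step is a loss of carbon monoxide from a pyrrole-2,3-dione to an imidoylketene.

Two bonds break, N7-C2 and C2-C1, and both of them end at C2. No bond forms between atoms that are apart in the reactant: the four other changes are changes of bond order between atoms already joined.

Look at the reactant as drawn. It has a five-membered ring of N7, C2, C1, C4 and C8. N7 bears a methyl group and is bonded to C2 and C8. C2 carries O5 as a carbonyl oxygen, and its neighbours in the ring are N7 and C1. C1 carries a second carbonyl oxygen, which has no label and stays on C1. C4 bears the cyclopropyl group and C8 bears a methyl group, and these two ring atoms share the one carbon-carbon double bond of the ring.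

Once N7-C2 and C2-C1 are broken, C2 and O5 leave the ring as a unit, the carbon monoxide molecule. C2-O5 rises to a triple bond, drawn with a formal negative charge on C2 and a formal positive charge on O5.

The other product is an open chain. N7-C8 rises to a double bond, and N7 keeps its methyl group. C4-C8 drops to a single bond. C1-C4 rises to a double bond, and C1 now stands between two double bonds, one to C4 and one to its oxygen. The cyclopropyl group stays on C4 and the methyl group stays on C8, and none of the changing bonds lies in the three-membered ring.

Both barriers count from the reactant at its lowest located minimum, at B3LYP-D3(BJ)/def2-SVP in the gas phase, with geometries and harmonic frequencies of that level; in this class one molecule passes through the saddle point. The energy that vibrations keep at absolute zero, the zero-point energy, differs between starting point and saddle point: that difference is added. In electronic energy 50.3 kcal/mol, with zero-point energy 46.8 kcal/mol: this reaction's correction comes to -3.5 kcal/mol. Four in five of 176 counted reactions of the class show a correction from -3.7 kcal/mol to -3.2 kcal/mol, median -3.5 kcal/mol. Taking 3.5 kcal/mol off the electronic barrier of each of these reactions gave the one with zero-point energy to within 0.3 kcal/mol in at least four cases in five: the margin to keep. 50.3 kcal/mol less 3.5 kcal/mol leaves 46.8 kcal/mol; computed: 46.8 kcal/mol; the gap, 0.0 kcal/mol, lies inside the margin.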